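Which groups sit on the reacting atoms of `C[N+:1](C)([O-:2])[CH2:7][CH:9]1CCCC1>>C[N:1](C)[OH:2].C1CC[C:9](=[CH2:7])C1`?

As drawn, from left to right, this step is a Cope elimination.

The reactant is an amine oxide. Its nitrogen N1 bears a formal positive charge and carries two methyl groups, the oxygen O2 with a formal negative charge, and the methylene carbon C7. The neighbour of C7 is C9, which holds H9 and two ring carbons. The ring is a cyclopentane ring of five carbons.

Which bonds change between the named atoms? H9 passes from C9 to O2: the H9-C9 bond breaks, and the H9-O2 bond forms. The C7-N1 bond breaks. The C9-C7 bond rises to a double bond.

What comes out of the step? One product is `C[N:1](C)[OH:2]`, a hydroxylamine in which N1 and O2 carry no formal charge. The other is `[CH2:7]=[C:9]1CCCC1`, methylenecyclopentane, with C7 as its methylene end.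

Every barrier here is an electronic energy at B3LYP-D3(BJ)/def2-SVP; every structure stays as optimised in the gas phase; a solvent model changes the energy alone; barriers are heights above the reactant at its lowest located minimum. This step's barrier stands at 19.1 kcal/mol in the gas phase and at 22.3 kcal/mol in a conductor-like polarizable continuum model of toluene; the shift with the change of medium is +3.2 kcal/mol. Taking the 73 counted steps of the class together, the shift of the barrier has +2.4 kcal/mol as its median and +1.4 kcal/mol to +3.0 kcal/mol as the span of eight in ten; this step belongs to those counted and lies above that span. For a further step that belongs to this class, add 2.4 kcal/mol to its barrier in the gas phase to estimate the one in the conductor-like model of toluene; the margin that goes with the estimate is 1.0 kcal/mol, the farthest that the span runs from its median; the margin is on the shift alone, not on how true the continuum model is. Carried out on this step, the rule gives 19.1 kcal/mol plus 2.4 kcal/mol, that is 21.5 kcal/mol, beside 22.3 kcal/mol computed in the conductor-like model of toluene, and that leaves 0.8 kcal/mol, inside the margin; without the 2.4 kcal/mol of the rule the gap is 3.2 kcal/mol; a step past the span's end nearer the median may still be inside the margin, which goes by the longer side. On the same geometries the more reliable ωB97M-V/def2-TZVP gives this step a gas-phase barrier of 28.5 kcal/mol.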